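Look first at what the forecaster had: the structures, the bonds that change, the level, the medium, and no number from the calculation. You get the same drawing: `C/[C:1]([CH3:7])=[C:2](\C(F)(F)F)[CH:9]=[O:6]>>C[C:1](=[CH2:7])/[C:2](C(F)(F)F)=[CH:9]\[OH:6]`. As drawn, from left to right, this step is a [1,5] sigmatropic shift of hydrogen from a methyl group, cis to the carbonyl group, to the oxygen of an enone or enal, giving a dienol. Now read the atoms along the chain. H7 sits on C7, a methyl carbon bonded to C1. C1 is double-bonded to C2, which carries the trifluoromethyl group and C9, and C9 is double-bonded to O6. As drawn, H7-O6 forms and H7-C7 breaks. C7-C1 and C2-C9 rise to double bonds, while C1-C2 and C9-O6 drop to single bonds.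

So what would you reason from that drawing alone? The forecaster reasoned that the hydrogen must bridge two atoms separated by a long chain. It reasoned that this would make the shift costly. The forecaster assumed that the atoms of the cycle would have to come nearly coplanar. The trifluoromethyl group and the second methyl group should twist the aldehyde slightly out of conjugation in the reactant, and reaching the planar geometry should cost energy. The forecaster thought that the trifluoromethyl group would also make O6 a poorer hydrogen acceptor. The forecaster reasoned that trading a carbonyl for an enol would leave the dienol less stable than the aldehyde. That should put the transition state past the midpoint, with H7-C7 stretched and H7-O6 already short. The forecaster concluded that the transition state would be late, and it guessed a figure for the barrier and a length for each of those two bonds.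

Now to the calculation. Unless something else is named, an energy here is an electronic energy at PBE0-D3(BJ)/def2-SVP on geometries from B3LYP-D3(BJ)/def2-SVP in the gas phase and a barrier is counted from the reactant at its lowest located minimum. How high is the climb? The calculation gives a barrier of 22.0 kcal/mol in electronic energy above the reactant at its lowest located minimum at PBE0-D3(BJ)/def2-SVP//B3LYP-D3(BJ)/def2-SVP in the gas phase. The blind forecast of 46.0 kcal/mol for the barrier in electronic energy above the reactant at its lowest located minimum at PBE0-D3(BJ)/def2-SVP//B3LYP-D3(BJ)/def2-SVP in the gas phase came out 24.0 kcal/mol too high. Where does the product lie? The step comes with a reaction energy of 5.7 kcal/mol in electronic energy between the reactant and the product, each at its lowest located minimum at PBE0-D3(BJ)/def2-SVP//B3LYP-D3(BJ)/def2-SVP in the gas phase. And the shape of the path? The path runs in one stage.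

Turn to the bond that breaks. You begin with H7-C7 measuring 1.10 Å at the reactant end of the path, and the optimised structure has H7-C7 measuring 1.37 Å at the transition state. The forecast of 1.40 Å for H7-C7 came out 0.03 Å too long, which counts as a hit. Next, the bond that forms, where the hydrogen meets the oxygen. Here you find H7-O6 measuring 1.27 Å. The forecast of 1.24 Å for H7-O6 came out 0.03 Å too short, which counts as a hit. Where does that bond end up? You arrive at H7-O6 measuring 0.98 Å at the product end of the path.

Bond orders are Wiberg bond orders in the IAO basis and charges are IAO charges, at B3LYP-D3(BJ)/def2-SVP. What does the moving hydrogen carry? You start from 0.17 e on H7 at the reactant end of the path and come to 0.27 e on H7 at the transition state. The carbon it leaves goes from -0.39 e on C7 at the reactant end of the path to -0.45 e on C7 at the transition state. For the oxygen you read -0.40 e on O6 at the reactant end of the path and -0.40 e on O6 at the transition state.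

How far have the bonds come? Start at the hydrogen, where the calculation shows a bond order of 0.44 for H7-C7 and a bond order of 0.40 for H7-O6. Along the chain you see a bond order of 1.39 for C7-C1 and a bond order of 1.37 for C2-C9. The two bonds drawn double in the reactant stand at a bond order of 1.30 for C1-C2 and a bond order of 1.47 for C9-O6. H7-C7 has covered 54% of the way to its product bond order. H7-O6 has covered 49% of the way to its product bond order. The two forming and breaking bonds have made 52% of their change in bond order on average. At the transition state, H7-C7 and H7-O6 are about equally far along. The pair shows a synchronicity of 0.95 at the transition state. The blind forecast that the transition state would be late does not hold: the transition state is central.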